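Start with what you can read off the drawing: `O=Cc1ccc([C:9]#[N+:6][S-:4])cc1.Cl[C:1]#[CH:2]>>O=Cc1ccc(-[c:9]2[n:6][s:4][c:1](Cl)[cH:2]2)cc1`. C9 carries an aryl ring with a formyl group para to it, and it is triple-bonded to N6. N6 bears the positive charge and is joined to S4, which bears the negative charge. On the partner, C1 carries the chlorine and C2 carries the hydrogen. Which bonds must form? C9-C2 forms and S4-C1 forms. The product carries a five-membered ring, with the aryl group on one ring carbon and the chlorine on another.

The step drawn here, read from left to right, is a 1,3-dipolar cycloaddition of a nitrile sulfide to an alkyne.

Before any calculation, what height would you guess for the barrier? The forecaster judged the dipole to be unstable and reactive toward even modestly activated alkynes. It expected the aryl group and the chlorine to shift the barrier a little lower than for an unsubstituted pair. And the energy released? The forecaster expected the step to run downhill. It reasoned that two pi bonds would become two sigma bonds. It expected a heterocycle to form and the high-energy dipole to be consumed.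

So how high does the climb come out? Energies are given in electronic energy at ωB97M-V/def2-TZVP//B3LYP-D3(BJ)/def2-SVP in the gas phase, unless something else is named, and a barrier is counted from the separated molecules. The calculation finds a barrier of 12.3 kcal/mol in electronic energy above the separated molecules at ωB97M-V/def2-TZVP//B3LYP-D3(BJ)/def2-SVP in the gas phase. The blind forecast of 14.0 kcal/mol for the barrier in electronic energy above the separated molecules at ωB97M-V/def2-TZVP//B3LYP-D3(BJ)/def2-SVP in the gas phase came out 1.7 kcal/mol too high, which counts as a hit.

That is one way to quote this saddle point, and you can quote it in others. What happens when you change the kind of energy? Zero-point energy is the vibrational energy that a molecule keeps even at absolute zero. With that term included, you have a barrier of 12.5 kcal/mol in electronic energy with zero-point energy above the separated molecules at ωB97M-V/def2-TZVP//B3LYP-D3(BJ)/def2-SVP in the gas phase. Enthalpy comes next, and there you find a barrier of 12.2 kcal/mol in enthalpy above the separated molecules at ωB97M-V/def2-TZVP//B3LYP-D3(BJ)/def2-SVP in the gas phase. Free energy brings a barrier of 23.1 kcal/mol in free energy (harmonic, 1 atm) above the separated molecules at ωB97M-V/def2-TZVP//B3LYP-D3(BJ)/def2-SVP in the gas phase. Now treat the low modes differently, and you read a barrier of 23.7 kcal/mol in free energy (low modes after Grimme, 1 atm) above the separated molecules at ωB97M-V/def2-TZVP//B3LYP-D3(BJ)/def2-SVP in the gas phase. Then change the standard state. The harmonic treatment gives a barrier of 21.2 kcal/mol in free energy (harmonic, 1 M) above the separated molecules at ωB97M-V/def2-TZVP//B3LYP-D3(BJ)/def2-SVP in the gas phase. The low-mode treatment gives a barrier of 21.9 kcal/mol in free energy (low modes after Grimme, 1 M) above the separated molecules at ωB97M-V/def2-TZVP//B3LYP-D3(BJ)/def2-SVP in the gas phase.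

What if you swap the method instead? Keeping the structures of the saddle point and of the minima on both sides as B3LYP-D3(BJ)/def2-SVP gave them, the barrier in electronic energy above the separated molecules in the gas phase is 8.6 kcal/mol at B3LYP-D3(BJ)/def2-SVP, 15.0 kcal/mol at B3LYP/6-31G(d), 13.7 kcal/mol at ωB97X-D/6-311+G(d,p) and 12.3 kcal/mol at ωB97M-V/def2-TZVP. Set one of these against the method behind the geometry, and going from B3LYP-D3(BJ)/def2-SVP to B3LYP/6-31G(d)//B3LYP-D3(BJ)/def2-SVP, in electronic energy in the gas phase, raises the barrier, counted from the separated molecules, by 6.4 kcal/mol. For the other, going from B3LYP-D3(BJ)/def2-SVP to ωB97X-D/6-311+G(d,p)//B3LYP-D3(BJ)/def2-SVP, in electronic energy in the gas phase, raises the barrier, counted from the separated molecules, by 5.1 kcal/mol.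

Where does the step lead? The path ends with a reaction energy in electronic energy between the minima at the two ends of the path at ωB97M-V/def2-TZVP//B3LYP-D3(BJ)/def2-SVP in the gas phase that comes to -87.9 kcal/mol. Beside it stands a reaction energy in electronic energy between the minima at the two ends of the path at B3LYP-D3(BJ)/def2-SVP in the gas phase that comes to -79.5 kcal/mol. A third figure is a reaction energy in electronic energy between the separate, relaxed molecules of the two sides at ωB97M-V/def2-TZVP//B3LYP-D3(BJ)/def2-SVP in the gas phase that comes to -92.0 kcal/mol. The blind forecast of -62.0 kcal/mol for the reaction energy in electronic energy between the separate, relaxed molecules of the two sides at ωB97M-V/def2-TZVP//B3LYP-D3(BJ)/def2-SVP in the gas phase came out 30.0 kcal/mol too high.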